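Let us start with what sits on the reacting atoms, so keep your eye on this drawing: `C[C@:8]1(c2cc(F)cc(F)c2)[CH:4]=[CH:2][O:6]1>>C/[C:8](c1cc(F)cc(F)c1)=[CH:4]/[CH:2]=[O:6]`. As drawn, from left to right, this step is a four-electron ring opening of a 2H-oxete. What do you see at C8? You see a carbon with four different partners: a methyl group, a phenyl ring bearing fluorine at both meta positions, O6 and C4. That makes C8 a stereocentre as drawn. And the other ring atoms? C4 and C2 each carry one hydrogen and nothing else beyond the ring, and O6 has just its two ring bonds, to C2 and to C8. So the reactant is a four-membered ring of C8, C4, C2 and O6, with a double bond between C2 and C4, and both carbon substituents stand on C8. Neither fluorine is attached to a reacting atom.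

Which bonds change? Go round the ring. O6-C8 breaks, and this is the one bond lost, so the ring opens to a chain. C2-C4 drops to a single bond. C4-C8 rises to a double bond. O6-C2 rises to a double bond. No hydrogen moves. What is new in the product? It is an open-chain unsaturated aldehyde: C2 now bears its hydrogen and the carbonyl oxygen O6, while C8 holds the methyl group and the aryl ring on the new alkene, drawn with the methyl group trans to C2. C8 is no longer a stereocentre.

Geometries from B3LYP-D3(BJ)/def2-SVP; on them electronic energies in the gas phase, barriers from the reactant at its lowest located minimum. Between B3LYP-D3(BJ)/def2-SVP and ωB97M-V/def2-TZVP this step's barrier moves by +4.6 kcal/mol: from 22.3 kcal/mol to 26.9 kcal/mol. In its class, 206 steps computed alike, the same change comes to +3.3 kcal/mol in the median and to between +2.5 kcal/mol and +4.7 kcal/mol in eight of ten: this step lies inside that span. For a next step of this class computed alike: add the class's median to the barrier at B3LYP-D3(BJ)/def2-SVP and allow for 1.4 kcal/mol: so near the sum came to the barrier at ωB97M-V/def2-TZVP in eight of ten or more of these steps. For this step the sum is 25.6 kcal/mol and the barrier at ωB97M-V/def2-TZVP 26.9 kcal/mol: 1.3 kcal/mol apart, within the allowance.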